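One bond has to be made and one broken in `C[O:6][C:9][CH2:1]C1OCCO1>>C[O:6]/[CH:9]=[CH:1]/C1OCCO1`: H1-C9 forms and H1-C1 breaks. As drawn, from left to right, this step is a 1,2-shift of hydrogen in a singlet carbene. Reactant and product are isomers, neither carries a formal charge, and no second molecule takes part. The reactant `C[O:6][C:9][CH2:1]C1OCCO1` is a carbene whose divalent carbon, C9, carries two substituents and no hydrogen. One substituent is the methoxy group, attached through O6; the other is the methylene carbon C1. C1 bears two hydrogens, H1 and one unnamed hydrogen, and its fourth substituent is the acetal carbon of a dioxolane ring. That ring is five-membered: two oxygen atoms flank the acetal carbon, two methylene carbons complete the other side, and the acetal carbon carries one hydrogen of its own. As drawn, the reactant holds no double bond. H1 is the hydrogen that changes its partner: it stands on C1, and C1 and C9 are directly bonded in the reactant. No bond of the dioxolane ring is among those that change, and the same is true of the bond to the methyl group on O6. In the product `C[O:6]/[CH:9]=[CH:1]/C1OCCO1`, C1-C9 rises to a double bond. C9 now bears the former H1 and the methoxy group, C1 bears one hydrogen and the dioxolane ring, and the methoxy group and the ring stand trans across the new double bond as drawn. On geometries from B3LYP-D3(BJ)/def2-SVP throughout: electronic energies in the gas phase, with barriers from the reactant at its lowest located minimum. 22.8 kcal/mol at B3LYP-D3(BJ)/def2-SVP, 23.3 kcal/mol at B3LYP-D3(BJ)/def2-TZVP: this step's barrier moves by +0.5 kcal/mol between the two. Eight of ten of the 117 steps of its class computed alike show a move between +0.3 kcal/mol and +1.8 kcal/mol, with a median of +1.0 kcal/mol: this step lies inside that span. What to allow for on a next step of this class computed alike: 0.8 kcal/mol around the barrier at B3LYP-D3(BJ)/def2-SVP with the class's median added, as in eight of ten or more of these steps. On this step itself 22.8 kcal/mol with the median added gives 23.8 kcal/mol, 0.5 kcal/mol from the 23.3 kcal/mol at B3LYP-D3(BJ)/def2-TZVP: within that allowance; taken as it is, the barrier at B3LYP-D3(BJ)/def2-SVP misses that at B3LYP-D3(BJ)/def2-TZVP by 0.5 kcal/mol; this step is one of the 117 steps counted.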